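`n1cc[cH:7][c:3](-[c:6]2[cH:4]c(c[n:5]2S(c2cnccc2)(=O)=[O:10])CNC)[c:9]1[Cl:1]`

Here is the molecule I mentioned: a pyrrole and a pyridine joined by the single bond C3-C6, with another pyridine hanging from the pyrrole nitrogen N5 through a sulfonyl group, `n1cc[cH:7][c:3](-[c:6]2[cH:4]c(c[n:5]2S(c2cnccc2)(=O)=[O:10])CNC)[c:9]1[Cl:1]`. The pyrrole also carries a methylaminomethyl chain on the carbon next to C4, well away from the join. No bond forms or breaks: this is a turn about the bond that joins two aromatic rings, by way of the flat form. Only the pyridine at C3 swings against the pyrrole, while the sulfonyl group and its pyridine ride along on N5. The neural network potential OrbMol v2 produced the energies and geometries. Look first at what sits around the join. Of the four atoms beside the axis, C7 bears a hydrogen, C9 bears a chlorine, C4 bears a hydrogen and N5 bears a sulfonyl group. C9 lies between C3 and the ring nitrogen of its pyridine, and O10 is one of the sulfonyl oxygens. The drawing is the same for start and end, and it leaves the shape open. Which edge of the pyridine passes which edge of the pyrrole? How far apart do the ring planes stand at each point? How tight do the contacts get on each edge, and does the join itself give way? What does the passage cost?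

At the saddle point C9 faces C4 and C7 faces N5. In the form it leaves the twist about C3-C6 is about 75°, at the transition state 8°, in the form it reaches about 75°. At the saddle point the dihedral angle C9-C3-C6-N5 comes to 172°. Now the contacts at the crossing. On the edge where C9 faces C4, the closest contact at the transition state is Cl1···H4 at 2.35 Å. On the edge where C7 faces N5, the closest contact at the transition state is H7···O10 at 2.01 Å. The potential imitates ωB97M-V/def2-TZVPD. Next, the join and the angle beside it. C3-C6 stands at 1.48 Å in the transition structure, against 1.47 Å in the form it leaves and 1.47 Å in the form it reaches. The angle C7-C3-C6 passes from 122° in the form it leaves to 123° in the transition state and to 121° in the form it reaches. Last come the energies. Gas-phase electronic energy is meant, measured from the starting form. The passage costs a 14.3 kcal/mol barrier. The path was traced from a single starting conformer. The end lies 1.6 kcal/mol above the start. That end form then faces a barrier of 12.7 kcal/mol for the way back. A second flat form, C9 beside N5, was left out.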